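`[BH3-:9][NH3+:5].C[C:2](C)=[N:7]c1cccnc1`

Notes for later. Four bonds to keep track of: H5-N7 forms, H9-C2 forms, H5-N5 breaks, B9-H9 breaks.

The step as drawn: `[BH3-:9][NH3+:5].C[C:2](C)=[N:7]c1cccnc1>>[BH2:9][NH2:5].C[CH:2](C)[NH:7]c1cccnc1`

Reading the left side atom by atom. In `[BH3-:9][NH3+:5]` boron B9 and nitrogen N5 are joined, with a formal minus on boron and a formal plus on nitrogen. B9 carries three hydrogens, and H9 is the one that goes. N5 carries three hydrogens, and H5 is the one that goes. In `C[C:2](C)=[N:7]c1cccnc1` the carbon C2 carries two methyl groups and is drawn double to N7. The other group in that molecule is a six-membered ring with a nitrogen of its own, and the ring looks the same on both sides of the arrow.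

Now the right side. H9 goes from B9 to C2, and H5 goes from N5 to N7, both in the same step, and C2-N7 drops to a single bond. That gives `CC(C)Nc1cccnc1`, which keeps the ring and the two methyl groups. The other product, `BN`, has two hydrogens on each of its two heavy atoms and carries no formal charge.

As drawn, from left to right, this step is a transfer of two hydrogens from an amine borane to an imine.

Conventions for everything below: energies are given in electronic energy at B3LYP-D3(BJ)/def2-SVP in the gas phase, unless something else is named, and a barrier is counted from the complex of the two partners. For the bonds, by bond order is meant the Wiberg bond order in the IAO basis, by charge the IAO charge.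

The atoms to watch from here on are H5 and H9. In the calculation, 3% into the stretch of the path in which the bonds change, the electronic energy at B3LYP-D3(BJ)/def2-SVP in the gas phase stands at 10.0 kcal/mol above the complex of the two partners; H5-N7 is 1.65 Å long (bond order 0.15), H9-C2 is 2.00 Å long (0.05), H5-N5 is 1.06 Å long (0.75), B9-H9 is 1.22 Å long (0.91). The path has a single stage.

Keep B9 and N5 in view too, the pair that stays joined from left to right. Same for C2 and N7.

Where on the way does the transition state lie? The transition state lies at 33% of the stretch of the path in which the bonds change.

And how high does the climb go? The top comes out as a barrier of 19.6 kcal/mol in electronic energy above the complex of the two partners at B3LYP-D3(BJ)/def2-SVP in the gas phase. Beside it stands a barrier of 23.2 kcal/mol in electronic energy above the complex of the two partners at ωB97M-V/def2-TZVP//B3LYP-D3(BJ)/def2-SVP in the gas phase.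

How far have the four forming and breaking bonds come by then, measured in bond order? The four forming and breaking bonds have made 38% of their change in bond order at the transition state, on average: by that measure (under 40% early, over 60% late) it is early; where it lies on the way, in per cent of the stretch, is another measure.

Look again at H5, held between N5 and N7, and at H9, held between B9 and C2: 33% into the stretch of the path in which the bonds change, the electronic energy at B3LYP-D3(BJ)/def2-SVP in the gas phase stands at 19.6 kcal/mol above the complex of the two partners; H5-N7 is 1.30 Å long (bond order 0.43), H9-C2 is 1.55 Å long (0.31), H5-N5 is 1.28 Å long (0.47), B9-H9 is 1.34 Å long (0.62).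

For scale, the point at 33% of that stretch is not the path's end: its energy stands 40.2 kcal/mol above the minimum at the product end of the path. The calculation gives a reaction energy of -20.6 kcal/mol in electronic energy between the minima at the two ends of the path at B3LYP-D3(BJ)/def2-SVP in the gas phase.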